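Note to self on one step: `FC(F)(F)c1cccc[n:9]1.[CH2:4]1[O:5][O:6]1>>FC(F)(F)c1cccc[n+:9]1[O-:5].[CH2:4]=[O:6]`. The forecaster thought of the lone pair on N9 attacking O5 of the peroxide ring. As drawn, from left to right, this step is an oxidation of a pyridine at nitrogen to its N-oxide by a dioxirane. Partner A is `FC(F)(F)c1cccc[n:9]1`, which bears N9, and partner B is `[CH2:4]1[O:5][O:6]1`, which bears C4, O5 and O6.

Reading the drawing: the carbon next to N9 bears the trifluoromethyl group, and O5, O6 and C4 close a ring. N9-O5 forms, O5-O6 breaks, O5-C4 breaks and O6-C4 rises to a double bond.

The forecaster reasoned that the trifluoromethyl group would pull electron density out of the ring and weaken the nucleophile. It reasoned that this would raise the barrier and push the transition state toward the middle of the path, since more bond formation to N9 would be needed before the peroxide bond gave way. The forecaster thought the bare hydrogens on C4 would make this dioxirane especially reactive and offset part of that. It also expected a cost in free energy for bringing two molecules together, and from all this the forecaster concluded with a figure for the barrier. The forecaster reasoned that the weak O5-O6 bond should be already stretched at the transition state. It expected O5-C4 to have only begun to lengthen, since the carbonyl should form only once O5 had left. The forecaster expected a transition state sitting centrally on the path.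

Now the optimised saddle point, which carries a single imaginary frequency of 548i cm-1, and the path has a single stage. Start with the ring itself, where the calculation has O5-O6 measuring 1.49 Å at the reactant end of the path and then O5-O6 measuring 1.97 Å at the transition state. The forecast of 2.00 Å for O5-O6 turned out 0.03 Å too long, which counts as a hit. On the carbon side of O5 there is O5-C4 measuring 1.38 Å at the reactant end of the path, and the saddle point has O5-C4 measuring 1.48 Å at the transition state. The forecast of 1.50 Å for O5-C4 turned out 0.02 Å too long, which counts as a hit. The incoming nitrogen stands at N9-O5 measuring 1.74 Å, and the far end of the path has N9-O5 measuring 1.27 Å at the product end of the path. In the imaginary mode itself, of the stretching of the three forming and breaking bonds in the imaginary mode, N9-O5 makes up 48%.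

Next, how far each bond has come. By bond order is meant the Wiberg bond order in the IAO basis, by charge the IAO charge, at B3LYP-D3(BJ)/def2-SVP. The saddle point has a bond order of 0.54 for N9-O5 at the transition state, a bond order of 0.41 for O5-O6 and a bond order of 0.80 for O5-C4. Across the ring the calculation has a bond order of 1.22 for O6-C4. In terms of progress, N9-O5 has made 42% of its change in bond order; O5-O6 has made 59% of its change in bond order; O5-C4 has made 18% of its change in bond order. Along the path O5-C4 lags behind O5-O6. On average the three forming and breaking bonds stand at 40% of their change in bond order at the transition state, with a synchronicity of 0.72 at the transition state. The blind forecast that the transition state would be central does not hold: this is an early transition state.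

Then the electrons. Partner A has given up 0.47 e of charge at the transition state, and partner B has taken up 0.47 e of charge at the transition state. At N9 the calculation has a charge of -0.27 e on N9 at the reactant end of the path and then a charge of 0.01 e on N9 at the transition state. O6 carries a charge of -0.23 e on O6 at the reactant end of the path and then a charge of -0.47 e on O6 at the transition state. On the frontier orbitals, the gap from the HOMO of partner A to the LUMO of partner B at B3LYP-D3(BJ)/def2-SVP, 6.8 eV, is larger than the gap from the HOMO of partner B to the LUMO of partner A at B3LYP-D3(BJ)/def2-SVP, 6.1 eV.

Last comes the cost of reaching this geometry. Unless something else is named, an energy here is a free energy (harmonic, 1 M) at ωB97M-V/def2-TZVP on geometries from B3LYP-D3(BJ)/def2-SVP in the gas phase and a barrier is counted from the separated molecules. Split by partner, the 1.6 kcal/mol of electronic energy to distort partner A, the 35.7 kcal/mol of electronic energy to distort partner B and the electronic interaction energy of -22.2 kcal/mol between them add up to the barrier of 15.1 kcal/mol in electronic energy above the separated molecules at B3LYP-D3(BJ)/def2-SVP in the gas phase. The step as a whole carries a -22.9 kcal/mol reaction energy in free energy (harmonic, 1 M) between the separate, relaxed molecules of the two sides at ωB97M-V/def2-TZVP//B3LYP-D3(BJ)/def2-SVP in the gas phase. For the climb to the saddle point the calculation gives a barrier that comes to 36.1 kcal/mol in free energy (harmonic, 1 M) above the separated molecules at ωB97M-V/def2-TZVP//B3LYP-D3(BJ)/def2-SVP in the gas phase. The blind forecast of 19.0 kcal/mol for the barrier in free energy (harmonic, 1 M) above the separated molecules at ωB97M-V/def2-TZVP//B3LYP-D3(BJ)/def2-SVP in the gas phase turned out 17.1 kcal/mol too low.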